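Both reactions start from the same chlorodiene, `C=C/C=C/Cl`, and differ only in the aldehyde that meets it. The difluoromethyl member uses `O=CC(F)F`, and the 2-chlorophenyl member uses `O=Cc1ccccc1Cl`. Drawn with labels, the reaction of the difluoromethyl member is `Cl/[CH:9]=[CH:3]/[CH:4]=[CH2:2].FC(F)[CH:1]=[O:7]>>FC(F)[C@@H:1]1[CH2:2][CH:4]=[CH:3][C@H:9](Cl)[O:7]1`. The carbonyl carbon C1 joins the methylene end C2, and the carbonyl oxygen O7 joins C9, the diene carbon that bears chlorine. Two new bonds form, C2-C1 and C9-O7, while C1-O7, C2-C4 and C3-C9 drop to single bonds and C4-C3 rises to a double bond. The product is a ring of six atoms with one oxygen in it. The varied group sits directly on C1, an atom that gains a bond in this step. In the 2-chlorophenyl group, the chlorine stands on the ring carbon next to the one bonded to C1.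

The forecaster reasoned that the carbonyl would be the electron-poor partner. The forecaster argued that the difluoromethyl group would drain electron density from the carbonyl and make C1 a better acceptor for the diene terminus. The aromatic ring of the other aldehyde should stabilize it by conjugation, and some of that stabilization would be sacrificed with the rehybridization at C1. The forecaster judged the pull of the ortho chlorine on C1 to be weaker than that of the difluoromethyl group. The forecaster expected the difluoromethyl member to have the lower barrier, and it guessed a definite size for the gap.

What follows is electronic energy at ωB97M-V/def2-TZVP on geometries from B3LYP-D3(BJ)/def2-SVP in the gas phase, with each barrier counted from the separated molecules, wherever nothing else is named. The blind forecast that the difluoromethyl member would have the lower barrier holds: the barrier in electronic energy above the separated molecules at ωB97M-V/def2-TZVP//B3LYP-D3(BJ)/def2-SVP in the gas phase for the 2-chlorophenyl member, 21.8 kcal/mol, is higher than that for the difluoromethyl member, 17.9 kcal/mol. Now the size of the gap. The blind forecast of 3.0 kcal/mol for the gap by which the difluoromethyl member would lie below the other, both barriers taken in electronic energy above the separated molecules at ωB97M-V/def2-TZVP//B3LYP-D3(BJ)/def2-SVP in the gas phase, came out 0.9 kcal/mol too small, which counts as a hit. In the calculation, the barrier in electronic energy above the separated molecules at ωB97M-V/def2-TZVP//B3LYP-D3(BJ)/def2-SVP in the gas phase of the difluoromethyl member lies 3.9 kcal/mol below that of the 2-chlorophenyl member.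

Each transition state can now be read bond by bond. The varied group stands on C1. The new bond at that atom is C2-C1. C2-C1 at the transition state of the 2-chlorophenyl member, 2.02 Å, is longer than that bond at the transition state of the difluoromethyl member, 1.94 Å. The other new bond, C9-O7, closes on the carbon that bears chlorine. C9-O7 at the transition state of the 2-chlorophenyl member, 1.99 Å, is shorter than that bond at the transition state of the difluoromethyl member, 2.20 Å. Next comes the progress of bonding. By bond order is meant the Wiberg bond order in the IAO basis, at B3LYP-D3(BJ)/def2-SVP. At the transition state of the difluoromethyl member, C9-O7 is less advanced than C2-C1. The two forming bonds have made 37% of their change in bond order on average at the transition state of the difluoromethyl member, while the two forming bonds have made 42% of their change in bond order on average at the transition state of the 2-chlorophenyl member. Where does each saddle point stand on its path? The transition state of the difluoromethyl member is early, and the transition state of the 2-chlorophenyl member is central. How evenly do the two bonds change? The synchronicity at the transition state of the 2-chlorophenyl member, 0.85, is larger than that at the transition state of the difluoromethyl member, 0.64. Then the end of the step, the ring product of each member. The reaction energy in electronic energy between the separate, relaxed molecules of the two sides at ωB97M-V/def2-TZVP//B3LYP-D3(BJ)/def2-SVP in the gas phase for the 2-chlorophenyl member, -26.6 kcal/mol, is higher than that for the difluoromethyl member, -35.2 kcal/mol. Does the C2-C1 distance at the transition state go along with the barrier in this pair? In this pair the lower barrier in electronic energy above the separated molecules at ωB97M-V/def2-TZVP//B3LYP-D3(BJ)/def2-SVP in the gas phase goes with the shorter C2-C1 distance at the transition state.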